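`[H]/[N:9]=[C:7](/C[CH2:3][CH2:6][CH3:5])NO`

Let us put the bonds on the board. Two bonds have to be made: C3-C7 forms, and N9-H5 forms. Two have to go: C3-C6 breaks, and C5-H5 breaks. We start from `[H]/[N:9]=[C:7](/C[CH2:3][CH2:6][CH3:5])NO`, a butyl chain on an amidine carbon that also carries the hydroxyamino group. We end with `ON[C:7]1([NH2:9])C[CH2:3]1` and `[CH2:5]=[CH2:6]`.

We read the connectivity slowly. C7 is doubly bonded to N9 in the reactant. One unlabelled methylene links C7 to C3, so a new C3-C7 bond closes a three-membered ring. C3 is joined to C6, C6 to C5, and C5 is the terminal methyl carbon that holds H5. When C3-C6 breaks and H5 goes to N9, the C6 and C5 atoms are left as a two-carbon fragment, and C6-C5 rises to a double bond. On the other side C7-N9 drops to a single bond, and N9 ends as an amino nitrogen on the ring carbon.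

We trace the reacting atoms: C7, N9, H5, C5, C6, C3 and back to C7. At the transition state they form a ring of six atoms.

What is open? Where on the path does the transition state lie? How do the hydrogen transfer and the ring closure stand relative to one another there? How high is the climb?

Two conventions before any number: bond orders are Wiberg bond orders in the IAO basis. And energies are given in electronic energy at B3LYP-D3(BJ)/def2-SVP in the gas phase, unless something else is named, and a barrier is counted from the minimum at the reactant end of the path.

We set out from the reactant end and look at H5 between its two partners, and at the two carbon-carbon distances around C3. In the calculation, at 25% of the stretch of the path in which the bonds change the electronic energy at B3LYP-D3(BJ)/def2-SVP in the gas phase is 71.1 kcal/mol above the minimum at the reactant end of the path, with C3-C7 at 2.19 Å (bond order 0.09), N9-H5 at 1.61 Å (0.13), C3-C6 at 2.11 Å (0.85), C5-H5 at 1.12 Å (0.80).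

Next we ask where the top is. Along this coordinate, the transition state comes at 46% of the stretch of the path in which the bonds change. As for its character, judged by how far the bond changes have come, the transition state is central.

Now the bonds at that top. For the hydrogen, C5-H5 and N9-H5 are about equally far along at the transition state. For the ring closure set against the hydrogen's arrival, at the transition state, N9-H5 is further along than C3-C7.

Does the path pause anywhere? The computed profile says that the path has a single stage.

Now the height. The saddle point stands for a 93.5 kcal/mol barrier in electronic energy above the minimum at the reactant end of the path at B3LYP-D3(BJ)/def2-SVP in the gas phase. A single-point energy on the same geometries yields a 99.4 kcal/mol barrier in electronic energy above the minimum at the reactant end of the path at ωB97M-V/def2-TZVP//B3LYP-D3(BJ)/def2-SVP in the gas phase.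

What remains is the product end. There we look at the length of the new ring bond, at the distance from C3 to the departing two-carbon fragment, and at H5 on its nitrogen: at 98% of the stretch of the path in which the bonds change the electronic energy at B3LYP-D3(BJ)/def2-SVP in the gas phase is 67.0 kcal/mol above the minimum at the reactant end of the path, with C3-C7 at 1.65 Å (bond order 0.87), N9-H5 at 1.02 Å (0.88), C3-C6 at 2.51 Å (0.05), C5-H5 at 2.01 Å (0.04).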